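Two bonds have to form in `CC[N+:6](=[CH2:9])[O-:5].CCC[C:4]#[N:7]>>CCC[C:4]1=[N:7][CH2:9][N:6](CC)[O:5]1`: C9-N7 and O5-C4. No bond is drawn as broken. C9-N6 drops to a single bond, and N7-C4 is drawn triple on the left and double on the right. The product ring holds five atoms: C4, N7, C9, N6 and O5. An ethyl group sits on N6, a propyl group sits on C4, and C9 is a methylene end. As drawn, from left to right, this step is a 1,3-dipolar cycloaddition of a nitrone to a nitrile. Partner A is `[CH2:9]=[N+:6]([O-:5])CC`, which bears O5, N6 and C9, and partner B is `CCC[C:4]#[N:7]`, which bears C4 and N7.

What has to be known? Do C9-N7 and O5-C4 form in one event, or does one close while the other waits? Which partner gives up electrons? How high is the climb, and where does the step end? The terms need fixing before any of this can be judged. Charges are IAO charges and bond orders are Wiberg bond orders in the IAO basis, at B3LYP-D3(BJ)/def2-SVP.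

Start with the path itself: along the path the bonds change in one stage. In the calculation, along the path C9-N7 and O5-C4 change together. That leaves the saddle point to examine, and the optimised structure has C9-N7 at 2.05 Å and O5-C4 at 1.90 Å at the transition state. Is this a true saddle point? The structure carries a single imaginary frequency of 423i cm-1. For comparison, the ring in the product has C9-N7 at 1.46 Å at the product end of the path and O5-C4 at 1.37 Å.

Lengths alone leave the sceptic asking how much bonding is present. The saddle point holds C9-N7 with a bond order of 0.39 at the transition state and O5-C4 with a bond order of 0.42. C9-N7 has covered 39% of the way to its product bond order, and O5-C4 has covered 40% of the way to its product bond order. O5-C4 and C9-N7 are about equally far along at the transition state. As for its place between the two ends, this is an early transition state.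

Now the electrons. Partner A has given up 0.07 e of charge at the transition state, and partner B has taken up 0.07 e of charge at the transition state. Does the atom-by-atom view show the same flow? In partner A the path runs from a charge of -0.53 e on O5 at the reactant end of the path to a charge of -0.45 e on O5 at the transition state. In partner B it runs from a charge of -0.27 e on N7 at the reactant end of the path to a charge of -0.34 e on N7 at the transition state.

Only the energy remains to be settled. Barriers are counted from the complex of the two partners; unless something else is named they are given in electronic energy, in the gas phase, at ωB97M-V/def2-TZVP//B3LYP-D3(BJ)/def2-SVP. The climb comes out as a barrier in electronic energy above the complex of the two partners at ωB97M-V/def2-TZVP//B3LYP-D3(BJ)/def2-SVP in the gas phase that comes to 21.3 kcal/mol. The step ends with a -19.4 kcal/mol reaction energy in electronic energy between the minima at the two ends of the path at ωB97M-V/def2-TZVP//B3LYP-D3(BJ)/def2-SVP in the gas phase.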